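Start with what the forecaster had on the desk, and what was missing. It had the two drawn structures, `CCO[C:4]([CH2:5][O:7][CH:2]=[CH2:9])=[CH2:3]` and `CCO[C:4](=[CH2:5])[CH2:3][CH2:9][CH:2]=[O:7]`, the list of bonds that change, the method and the medium. It had no energy, no distance and no bond order from the calculation.

What can you read off the drawings yourself? Six atoms do the work: C9, C2, O7, C5, C4 and C3, in that sequence along the chain. C9-C3 forms and O7-C5 breaks. An ethoxy group sits on C4, the middle carbon of the three-carbon end. At the transition state the reacting atoms form a ring of six atoms, and its shape is a boat.

How did the forecaster get from there to a barrier? The forecaster reasoned from a chair-shaped rearrangement of an unsubstituted parent as its reference. It thought that lone-pair donation from the ethoxy oxygen would take a little off that reference. It expected the boat to add back more than the ethoxy group removed, since the boat should force eclipsing along the two changing bonds. And the distances? The forecaster pictured O7-C5 stretched well beyond its normal length, yet it expected C9-C3 to be the longer gap of the two. It reasoned that the carbon-oxygen bond would be polar, and that the two carbon ends would only be starting to interact. On the position of the saddle point, the forecaster judged making and breaking to be comparably advanced and the release of energy to be moderate, so it expected a central transition state.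

Now to the calculated structure, beginning with the new carbon-carbon contact. The optimised saddle point has C9-C3 at 2.45 Å at the transition state, against C9-C3 at 1.54 Å at the product end of the path. The blind forecast of 2.25 Å for C9-C3 at the transition state came out 0.20 Å too short. What about the bond that is being given up? It starts with O7-C5 at 1.42 Å at the reactant end of the path, and the saddle point shows O7-C5 at 1.94 Å at the transition state. For this distance, the forecast of 1.95 Å for O7-C5 came out 0.01 Å too long, which counts as a hit.

How far have the two bonds come? A word on terms: by bond order is meant the Wiberg bond order in the IAO basis, by charge the IAO charge, at B3LYP-D3(BJ)/def2-SVP. In the calculation C9-C3 stands at 28% of its change in bond order at the transition state, and O7-C5 stands at 55% of its change in bond order. Breaking is thus further ahead of making than the forecaster expected when it judged the two comparably advanced. On average the two forming and breaking bonds stand at 41% of their change in bond order. As to where the saddle point lies on the path, the blind forecast that the transition state would be central holds: the saddle point is central.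

That leaves the height. The convention is this: unless something else is named, an energy here is an electronic energy with zero-point energy at ωB97M-V/def2-TZVP on geometries from B3LYP-D3(BJ)/def2-SVP in the gas phase, and a barrier is counted from the reactant at its lowest located minimum. The climb from `C=COCC(=C)OCC` to the boat comes out as a barrier in electronic energy with zero-point energy above the reactant at its lowest located minimum at ωB97M-V/def2-TZVP//B3LYP-D3(BJ)/def2-SVP in the gas phase that comes to 39.6 kcal/mol. The blind forecast of 32.0 kcal/mol for the barrier in electronic energy with zero-point energy above the reactant at its lowest located minimum at ωB97M-V/def2-TZVP//B3LYP-D3(BJ)/def2-SVP in the gas phase came out 7.6 kcal/mol too low.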